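The diene `C/[CH:8]=[CH:1]/[CH:9]=[CH2:4]` carries a methyl group on C8, one end of its conjugated chain, while its other end, C4, is a bare methylene. The aldehyde `Clc1ccccc1[CH:6]=[O:7]` has its carbonyl carbon C6 attached directly to a benzene ring, and a chlorine atom sits on the ring carbon next to that point of attachment. The step as drawn joins these two molecules: `C/[CH:8]=[CH:1]/[CH:9]=[CH2:4].Clc1ccccc1[CH:6]=[O:7]>>C[C@@H:8]1[CH:1]=[CH:9][CH2:4][O:7][C@@H:6]1c1ccccc1Cl`. As drawn, from left to right, this step is a hetero-Diels-Alder reaction of a diene with a heterodienophile.

The new bonds are C8-C6 and C4-O7. C6-O7 drops to a single bond, and C8-C1 and C9-C4 each drop to a single bond, while C1-C9 rises to a double bond. The product `C[C@@H:8]1[CH:1]=[CH:9][CH2:4][O:7][C@@H:6]1c1ccccc1Cl` holds a six-membered ring containing one oxygen atom, with the methyl group on C8, the chlorine-bearing benzene ring on the neighbouring C6, and O7 bonded to both C6 and C4. At the transition state the six reacting atoms form a ring with the endo shape.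

How high is the saddle point of this step? From which starting point is its height counted, and how far does the number move with the level of theory and with the medium? Where does the step end in energy?

For all that follows, energies are given in electronic energy at ωB97M-V/def2-TZVP//B3LYP-D3(BJ)/def2-SVP in the gas phase and a barrier is counted from the separated molecules, unless something else is named. On this basis the calculation arrives at a 25.2 kcal/mol barrier in electronic energy above the separated molecules at ωB97M-V/def2-TZVP//B3LYP-D3(BJ)/def2-SVP in the gas phase. The two partners also meet in a complex at the reactant end of the path, a starting point of its own. The same saddle point then carries a 27.6 kcal/mol barrier in electronic energy above the complex of the two partners at ωB97M-V/def2-TZVP//B3LYP-D3(BJ)/def2-SVP in the gas phase. Counted from the complex of the two partners the barrier in electronic energy at B3LYP-D3(BJ)/def2-SVP in the gas phase is 4.4 kcal/mol higher than counted from the separated molecules. One caution: in a basis of this size each partner borrows the other's basis functions once the two are close, which lowers the complex and the transition state by a few kcal/mol against the separated molecules (basis-set superposition).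

What happens to the barrier when the geometries stay and the level of theory changes? Level after level on the same structures (the saddle point and the minima on both sides, from B3LYP-D3(BJ)/def2-SVP), the barrier in electronic energy above the separated molecules in the gas phase reads 19.3 kcal/mol at B3LYP-D3(BJ)/def2-SVP, 22.9 kcal/mol at M06-2X/6-311+G(d,p), 23.2 kcal/mol at ωB97X-D/def2-SVP, 27.0 kcal/mol at ωB97X-D/def2-TZVP and 25.2 kcal/mol at ωB97M-V/def2-TZVP. Each of these levels can also be set against the level that produced the geometries. In the opening comparison, going from B3LYP-D3(BJ)/def2-SVP to M06-2X/6-311+G(d,p)//B3LYP-D3(BJ)/def2-SVP, in electronic energy in the gas phase, raises the barrier, counted from the separated molecules, by 3.6 kcal/mol. Next, going from B3LYP-D3(BJ)/def2-SVP to ωB97X-D/def2-SVP//B3LYP-D3(BJ)/def2-SVP, in electronic energy in the gas phase, raises the barrier, counted from the separated molecules, by 3.9 kcal/mol. Finally, going from B3LYP-D3(BJ)/def2-SVP to ωB97X-D/def2-TZVP//B3LYP-D3(BJ)/def2-SVP, in electronic energy in the gas phase, raises the barrier, counted from the separated molecules, by 7.7 kcal/mol.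

The medium comes last, with two continuum models for each of two solvents. For one solvent, the barrier, counted from the separated molecules, moves by 0.7 kcal/mol on the way from the gas phase into a conductor-like polarizable continuum model of toluene, at B3LYP-D3(BJ)/def2-SVP, in electronic energy: the two values count as about the same. With the second model of that solvent, the barrier, counted from the separated molecules, rises by 1.3 kcal/mol on the way from the gas phase into the SMD (solvation model based on density) continuum model of toluene, at B3LYP-D3(BJ)/def2-SVP, in electronic energy. For the other solvent, the barrier, counted from the separated molecules, rises by 1.2 kcal/mol on the way from the gas phase into a conductor-like polarizable continuum model of acetonitrile, at B3LYP-D3(BJ)/def2-SVP, in electronic energy. With its second model, the barrier, counted from the separated molecules, rises by 1.1 kcal/mol on the way from the gas phase into the SMD (solvation model based on density) continuum model of acetonitrile, at B3LYP-D3(BJ)/def2-SVP, in electronic energy.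

Where does the step lead? The step has a reaction energy that comes to -11.8 kcal/mol in electronic energy between the minima at the two ends of the path at B3LYP-D3(BJ)/def2-SVP in the gas phase. It ends with a reaction energy that comes to -15.8 kcal/mol in electronic energy between the minima at the two ends of the path at ωB97M-V/def2-TZVP//B3LYP-D3(BJ)/def2-SVP in the gas phase.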